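`C[C:1]#[N+:4][CH2-:9].C/[CH:5]=[CH:3]/C1OCCO1>>C[C:1]1=[N:4][CH2:9][C@H:5](C)[C@H:3]1C1OCCO1`

`C[C:1]#[N+:4][CH2-:9].C/[CH:5]=[CH:3]/CC#N>>C[C:1]1=[N:4][CH2:9][C@@H:5](C)[C@@H:3]1CC#N`

As drawn, from left to right, either reaction is a 1,3-dipolar cycloaddition of a nitrile ylide to an alkene.

Between the 1,3-dioxolan-2-yl member and the cyanomethyl member one thing changes: the group on C3 of the alkene. The 1,3-dioxolan-2-yl group is a saturated five-membered ring with two oxygens, joined through the carbon between them. In the cyanomethyl member, C3 carries instead a methylene that ends in a cyano group. Everything else is shared. The ylide is a three-atom chain, C1, N4, C9: C1 holds a methyl group and a triple bond to N4, which has a formal plus charge, and C9 is a methylene end with a formal minus charge. The alkene is drawn trans, with a methyl group on C5 and the varied group on C3. In both members two bonds form, C1-C3 and C9-C5, C1-N4 drops to a double bond, and C3-C5 drops to a single bond. No bond breaks as drawn. The varied group sits directly on an atom that takes a new bond: C3. Each product is a five-membered ring with one nitrogen and one carbon-nitrogen double bond. Its ring atoms run C1, N4, C9, C5, C3; C1 and C5 bear methyl groups, C3 the varied group.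

Both members' barriers are counted from the separated molecules; at 1.0 kcal/mol or less a gap counts as too close to call; one set of geometries, from the gas phase, serves both media; every barrier below is an electronic energy at B3LYP-D3(BJ)/def2-SVP.

For the 1,3-dioxolan-2-yl member the barrier in the gas phase is 2.1 kcal/mol, for the cyanomethyl member it is 3.0 kcal/mol; the gap, 0.9 kcal/mol, is too close to call.

In a conductor-like polarizable continuum model of acetonitrile, the 1,3-dioxolan-2-yl member has a barrier of 4.1 kcal/mol and the cyanomethyl member one of 5.3 kcal/mol; the gap is 1.2 kcal/mol, and the lower barrier is the 1,3-dioxolan-2-yl member's.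

Set against the gas phase, the conductor-like model of acetonitrile moves the 1,3-dioxolan-2-yl member's barrier by +2.0 kcal/mol and the cyanomethyl member's by +2.3 kcal/mol; the gap, the cyanomethyl member's barrier less the 1,3-dioxolan-2-yl member's, goes from +0.9 kcal/mol to +1.2 kcal/mol: a move of 0.3 kcal/mol.

For the 128 pairs counted in this class, which 130 reactions make up, the sizes of the moves have these medians: 2.0 kcal/mol for a barrier, 0.5 kcal/mol for a gap; for eight of ten gaps the move is 1.0 kcal/mol or less; taken over the 94 pairs whose gap is called in the gas phase: the same order in the conductor-like model of acetonitrile in 87, the other order in none, too close to call in 7; this pair is one of those counted.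

If a further pair of this class is in question, the gap in the conductor-like model of acetonitrile is estimated as the gap in the gas phase, plus or minus 1.0 kcal/mol in eight cases of ten; a single barrier is another matter: its median move, 2.0 kcal/mol, is at least twice the gap's, 0.5 kcal/mol; the 1.0 kcal/mol comes from the spread of the gaps' moves and says nothing of the error of the continuum model.

Worked on this pair: a move of 0.3 kcal/mol, within the allowance of 1.0 kcal/mol; the order of the two is too close to call in the gas phase and called in the conductor-like model of acetonitrile, with the 1,3-dioxolan-2-yl member the lower.

How often such an estimate holds was counted on some computed cases of the class; for further cases it may hold less often.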